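The question is which bonds change in the step `C[SiH:9](C)[CH2:6]/[CH:1]=[CH:7]/c1cccc(Cl)c1>>C[SiH:9](C)[C@@H:7](c1cccc(Cl)c1)[CH:1]=[CH2:6]` and what barrier the calculation gives for it.

On Si9 of the reactant sit two methyl groups and one hydrogen, and its fourth bond goes to the methylene carbon C6. Next to C6 stands C1, which bears one hydrogen and is joined by the drawn double bond to C7. C7 bears one hydrogen and a phenyl ring with a chlorine atom meta to the point of attachment. The methylene carbon and the aryl ring are drawn trans across that double bond, and the reactant has no stereocentre.

As drawn, from left to right, this step is a 1,3-silyl shift of an allylsilane.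

In the reactant, C6 and C1 stand between Si9 and C7 along the chain. Si9-C7 forms and Si9-C6 breaks. In the same step, C6-C1 rises to a double bond and C1-C7 drops to a single bond. The two methyl groups and the hydrogen on silicon stay in place, and none of the bonds of the aryl ring stands among those that change.

In the product `[CH2:6]=[CH:1][C@H:7](c1cccc(Cl)c1)[SiH:9](C)C`, C7 bears Si9, the chlorinated aryl ring, one hydrogen and C1. These are four different groups, and C7 is drawn as a stereocentre of one configuration. C1 now bears one hydrogen and the new double bond to C6, a terminal methylene carbon.

Counted from the reactant at its lowest located minimum: electronic energies, gas phase, geometries from B3LYP-D3(BJ)/def2-SVP throughout.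

This step's barrier reads 47.6 kcal/mol at B3LYP-D3(BJ)/def2-SVP and 46.5 kcal/mol at B3LYP-D3(BJ)/def2-TZVP, a move by -1.1 kcal/mol.

For that change the class's median is -1.3 kcal/mol over 138 steps computed alike; eight of ten lie between -1.6 kcal/mol and -0.9 kcal/mol; this step lies inside that span.

Add the class's median to a barrier at B3LYP-D3(BJ)/def2-SVP: in eight of ten or more of these steps the sum lay within 0.4 kcal/mol of the barrier at B3LYP-D3(BJ)/def2-TZVP; on a next step of the class allow for as much.

This step's own sum, 46.3 kcal/mol, misses its barrier at B3LYP-D3(BJ)/def2-TZVP by 0.2 kcal/mol: within the allowance; with nothing added the two barriers lie 1.1 kcal/mol apart; this step is one of the 138 steps counted.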